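`CCC(=O)[C@@H](C)[c:9]1[n:1][s:8][c:5](=O)[o:6]1`

I start with what is drawn. The reactant holds a five-membered ring. Its atoms are two carbons, one nitrogen, one sulfur and one oxygen. C9 is bonded to N1 and O6, and it carries the one side chain of the molecule. That chain begins at a carbon bearing a methyl group and a hydrogen, so this carbon is a stereocentre. The same carbon carries a ketone, and the far side of that ketone is an ethyl group. C5 is bonded to S8 and O6, and it carries an exocyclic oxygen as a carbonyl group. N1 and S8 are bonded to each other. So the ring runs C9, N1, S8, C5, O6 and back to C9. I fix that order in my head.

Now the whole step as drawn: `CCC(=O)[C@@H](C)[c:9]1[n:1][s:8][c:5](=O)[o:6]1>>CCC(=O)[C@@H](C)[C:9]#[N+:1][S-:8].O=[C:5]=[O:6]`. The step drawn here, read from left to right, is a loss of carbon dioxide from a 1,3,4-oxathiazol-2-one to a nitrile sulfide.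

I go through the drawn changes one at a time. C9-O6 breaks. S8-C5 breaks. So two bonds break and none forms. On the right, C9 and N1 are joined by a triple bond, and C5 and O6 by a double bond. N1 and S8 stay bonded. The fragment with C5 and O6 leaves as carbon dioxide, and the exocyclic oxygen is its other oxygen. The fragment left behind keeps the side chain, and it carries a formal plus on N1 and a formal minus on S8.

What would one expect from these structures alone? The forecaster reasoned that the side chain would hardly disturb the ring. It thought the ketone too remote to help the developing nitrile. It concluded that the barrier should be that of the ring class itself, and it guessed a figure on those grounds.

Next, the order of events. The forecaster thought S8-C5 the longest and weakest bond of the ring. It reasoned that C9-O6 would be shorter and tied into a delocalized oxygen-carbon-nitrogen unit. It argued that stretching S8-C5 should let C5 begin to turn into linear carbon dioxide. O6 would then be released as the second event. Both bonds were expected to pass through a single transition state in one continuous stage. The forecaster assumed that the products would lie not far below the reactant in energy. It pictured both bonds lengthened at the saddle. It concluded that the transition state would be central.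

Now I walk the path from the reactant end. I need a scale for the energies. The level is B3LYP-D3(BJ)/def2-SVP in the gas phase and the energies are given in electronic energy, unless something else is named; a barrier is counted from the minimum at the reactant end of the path. I also need a scale for the bonds. The bond orders are of Wiberg's kind, in the IAO basis.

Where does the saddle stand? The transition state comes at 47% of the stretch of the path in which the bonds change. How high is it? The climb comes out as a 32.0 kcal/mol barrier in electronic energy above the minimum at the reactant end of the path at B3LYP-D3(BJ)/def2-SVP in the gas phase. The second level gives a 39.1 kcal/mol barrier in electronic energy above the minimum at the reactant end of the path at ωB97M-V/def2-TZVP//B3LYP-D3(BJ)/def2-SVP in the gas phase. The blind forecast of 32.0 kcal/mol for the barrier in electronic energy above the minimum at the reactant end of the path at B3LYP-D3(BJ)/def2-SVP in the gas phase is exactly the calculated value and counts as a hit.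

I turn to the atoms. What do the two breaking bonds look like in the middle of the stretch? 51% into the stretch of the path in which the bonds change, the electronic energy at B3LYP-D3(BJ)/def2-SVP in the gas phase stands at 31.9 kcal/mol above the minimum at the reactant end of the path; C9-O6 is 2.09 Å long (bond order 0.22), S8-C5 is 2.20 Å long (0.50).

Do they move as a pair? I want a mark for each bond. C9-O6 reaches half of its change at 31% of the stretch of the path in which the bonds change, and S8-C5 reaches half of its change at 49% of that stretch. Now the sequence. The blind forecast that S8-C5 would change before C9-O6 along the path does not hold: along the path C9-O6 changes before S8-C5. Then the count of stages: the forecast that the path would run in one stage holds: the path runs in one stage. The forecast that the transition state would be central does not hold: judged by how far the bond changes have come, the transition state is late.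

I read the same two bonds once more, at the far side of the stretch. 98% into the stretch of the path in which the bonds change, the electronic energy at B3LYP-D3(BJ)/def2-SVP in the gas phase stands at 17.3 kcal/mol above the minimum at the reactant end of the path; C9-O6 is 2.54 Å long (bond order 0.01), S8-C5 is 2.69 Å long (0.11). At 98% of that stretch the path is not yet at its end: the energy there lies 8.5 kcal/mol above the minimum at the product end of the path. The whole step carries an 8.8 kcal/mol reaction energy in electronic energy between the minima at the two ends of the path at B3LYP-D3(BJ)/def2-SVP in the gas phase. The forecast that the products would lie not far below the reactant does not hold at this level: between these minima the step is uphill.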